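Which groups sit on and next to the reacting atoms in `C[C:5](=[O:3])[SiH2:2]c1ccccc1Cl>>C[C:5][O:3][SiH2:2]c1ccccc1Cl`? C5 is a carbonyl carbon: it carries a methyl group, the doubly bonded O3, and Si2. Si2 carries two hydrogens, C5, and an aryl group. O3 is bonded to C5 alone. Neither side of the reaction has a formal charge, and both sides hold the same atoms.

What is the aryl group? It is a benzene ring of six carbons, joined to silicon through one ring carbon. A chlorine stands on the neighbouring ring carbon, ortho to silicon. As drawn, from left to right, this step is a 1,2-shift of silicon from carbon to oxygen in an acylsilane.

Which bonds change, and between which atoms? The three labelled atoms C5, O3 and Si2 hold all of the change. Si2-C5 breaks. Si2-O3 forms as a new bond. C5-O3 drops to a single bond.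

Which parts of the molecule keep their bonds as drawn? The methyl group stays on C5. The two hydrogens and the aryl group stay on Si2, and the chlorine stays on its ring carbon. No hydrogen shifts in this step, and the benzene ring takes no part in the bond changes as drawn.

What is new in the product `C[C:5][O:3][SiH2:2]c1ccccc1Cl`? Its new link is the Si2-O3 bond, which places O3 between C5 and Si2. C5 now bears two single bonds, one to the methyl group and one to O3, and it has no bond to silicon.

Electronic energies in the gas phase, barriers from the reactant at its lowest located minimum; both levels on geometries from B3LYP-D3(BJ)/def2-SVP. At B3LYP-D3(BJ)/def2-SVP this step's barrier is 38.0 kcal/mol, at ωB97M-V/def2-TZVP 30.5 kcal/mol: a move by -7.5 kcal/mol. Of its class 81 steps are computed alike: for them that move has a median of -7.1 kcal/mol, and eight of ten lie between -7.7 kcal/mol and -6.7 kcal/mol: this step lies inside that span. Add the class's median to a barrier at B3LYP-D3(BJ)/def2-SVP: in eight of ten or more of these steps the sum lay within 0.6 kcal/mol of the barrier at ωB97M-V/def2-TZVP; on a next step of the class allow for as much. This step's own sum, 30.9 kcal/mol, misses its barrier at ωB97M-V/def2-TZVP by 0.4 kcal/mol: within the allowance; without the median added the miss is 7.5 kcal/mol; this step is itself among the 81 steps counted.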